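`[H]/[N:7]=[C:4](\NC)[C:1](=[O:2])[CH3:8]`

Question: how does the hydrogen H8 travel from carbon to nitrogen in `[H]/N=C(\NC)C(C)=O`, where on the path does the transition state lie, and how high is the barrier?

Start with the structure as drawn, with its labels: `[H]/[N:7]=[C:4](\NC)[C:1](=[O:2])[CH3:8]`. C8 is a methyl carbon and carries H8. It is bonded to the carbonyl carbon C1, whose oxygen is O2. C1 is bonded to C4, and C4 carries two nitrogens: the imine nitrogen N7, drawn with a double bond to C4 and one hydrogen of its own, and a methylamino group. The product is `CN[C+:4]([NH2:7])[C:1]([O-:2])=[CH2:8]`. As drawn, it bears a negative formal charge on O2 and a positive formal charge on C4. Two bonds are exchanged: C8-H8 breaks and N7-H8 forms. Around them, C1-C8 rises to a double bond, C1-O2 drops to a single bond, and C4-N7 drops to a single bond. The reacting atoms C8, C1, C4, N7 and H8 form a ring of five atoms in the transition state.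

What would one expect from the structures alone? The forecaster reasoned that only one hydrogen changes partners and that it should move in a single continuous motion. It expected no intermediate, and it expected the flattening of C8 to accompany the transfer. The forecaster judged the charge-separated product to be high in energy, so it expected a transition state that would look like the product. The forecaster inferred that the bond from carbon to hydrogen would be largely broken while the bond from nitrogen to hydrogen would still be incomplete. The forecaster thought that the five-membered transfer ring would be uncomfortable, that the methyl group would give up its hydrogen reluctantly and that the barrier should be high for these reasons.

Now follow the path. Two conventions are needed for it: unless something else is named, an energy here is an electronic energy at B3LYP-D3(BJ)/def2-SVP in the gas phase, and a barrier is counted from the minimum at the reactant end of the path, and bond orders are Wiberg bond orders in the IAO basis.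

Look at the reactant end, at how H8 stands between C8 and N7. The calculation gives this starting situation: 2% into the stretch of the path in which the bonds change, the electronic energy at B3LYP-D3(BJ)/def2-SVP in the gas phase stands at 8.7 kcal/mol above the minimum at the reactant end of the path; N7-H8 is 1.94 Å long (bond order 0.04), C8-H8 is 1.10 Å long (0.88).

Next, the top of the path. According to the calculation, the transition state comes at 48% of the stretch of the path in which the bonds change. The climb to it comes out as a 38.1 kcal/mol barrier in electronic energy above the minimum at the reactant end of the path at B3LYP-D3(BJ)/def2-SVP in the gas phase. On the same geometries, the second level gives a 40.9 kcal/mol barrier in electronic energy above the minimum at the reactant end of the path at ωB97M-V/def2-TZVP//B3LYP-D3(BJ)/def2-SVP in the gas phase. On the height, the blind forecast of 42.0 kcal/mol for the barrier in electronic energy above the minimum at the reactant end of the path at B3LYP-D3(BJ)/def2-SVP in the gas phase came out 3.9 kcal/mol too high.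

Beyond the top, look at the same two distances again. The calculation finds that 77% into the stretch of the path in which the bonds change, the electronic energy at B3LYP-D3(BJ)/def2-SVP in the gas phase stands at 31.6 kcal/mol above the minimum at the reactant end of the path; N7-H8 is 1.05 Å long (bond order 0.78), C8-H8 is 1.95 Å long (0.09).

How do the two bonds to H8 share the path? In the calculation, C8-H8 reaches half of its change at 41% of the stretch of the path in which the bonds change, and N7-H8 reaches half of its change at 44% of that stretch. On the sequence, the blind forecast that C8-H8 would change before N7-H8 along the path stays open: the calculation does not settle it.

On the position of the transition state, the forecast that the transition state would be late holds: judged by how far the bond changes have come, the transition state is late.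

On the course of the path as a whole, the forecast that the path would run in one stage holds: the path runs in one stage.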